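`C/[N+:4]([CH2-:6])=[CH:2]/c1ccc(F)cc1.FC(F)(F)[CH:8]=[CH2:9]>>C[N:4]1[CH2:6][C@H:8](C(F)(F)F)[CH2:9][C@@H:2]1c1ccc(F)cc1`

`CC(=O)/[CH:2]=[N+:4](/C)[CH2-:6].FC(F)(F)[CH:8]=[CH2:9]>>CC(=O)[C@H:2]1[N:4](C)[CH2:6][C@@H:8](C(F)(F)F)[CH2:9]1`

The pair shown is made of two reactions of a single class: from left to right as drawn, a 1,3-dipolar cycloaddition of an azomethine ylide to an alkene each time.

The 4-fluorophenyl member and the acetyl member share one alkene on the left-hand side: a three-carbon molecule with the double bond C9-C8 and a trifluoromethyl group on C8. They also share the core of the ylide beside it, a chain of C2, N4 and C6 in which N4 carries a methyl group and a formal positive charge, C6 is a methylene end with a formal negative charge, and C2-N4 is drawn as a double bond. On the right-hand side of each reaction stands one molecule, a saturated five-membered ring of N4, C6, C8, C9 and C2, with no formal charges. Two bonds are new there: C2-C9 forms and C6-C8 forms. Both double bonds of the left-hand side are gone: C9-C8 drops to a single bond, and C2-N4 is drawn single on the right-hand side. The one group that is changed sits on C2: a 4-fluorophenyl group in the 4-fluorophenyl member, an acetyl group in the acetyl member. On the left-hand side that group is bonded directly to C2, one end of the double bond C2-N4. On the right-hand side it is bonded directly to the same atom, now a ring carbon that carries the new bond C2-C9 and is joined to N4.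

Reactants and products keep their gas-phase structures, and the solvent model is applied to these in a single-point calculation; one definition serves both members: right-hand side less left-hand side, taken between the separate, relaxed molecules of the two sides; reaction energies are ranked with their signs, the more negative being the lower, and not ranked at 1.0 kcal/mol or less apart; only the medium changes; the reaction energies stay electronic and at B3LYP-D3(BJ)/def2-SVP.

Taken in the gas phase, the reaction energy is -69.8 kcal/mol in the 4-fluorophenyl member's case and -53.2 kcal/mol in the acetyl member's, so that the 4-fluorophenyl member lies 16.6 kcal/mol lower.

For the reaction energy in a conductor-like polarizable continuum model of acetonitrile the calculation returns -66.8 kcal/mol for the 4-fluorophenyl member and -49.6 kcal/mol for the acetyl member: the 4-fluorophenyl member is lower in reaction energy by 17.2 kcal/mol.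

On paper, the acetyl member's reaction forwards and the 4-fluorophenyl member's backwards add up to an exchange, whose energy is the acetyl member's reaction energy less the 4-fluorophenyl member's.

Putting the conductor-like model of acetonitrile in place of the gas phase shifts the 4-fluorophenyl member's reaction energy by +3.0 kcal/mol and the acetyl member's by +3.6 kcal/mol; that takes the difference from +16.6 kcal/mol to +17.2 kcal/mol: a change of 0.6 kcal/mol.

For this class the count runs over 381 pairs, which draw on 354 reactions: 0.5 kcal/mol is the median size of a difference's change, 4.3 kcal/mol that of a reaction energy's shift; in eight pairs out of ten the change is 1.0 kcal/mol or less; a lower member can be named in the gas phase in 298 pairs: in the conductor-like model of acetonitrile the same member is lower in 280, the other in none, and the call is too close in 18; that count includes this pair.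

For a pair of the class that was not counted, the difference in the gas phase serves as the estimate in the conductor-like model of acetonitrile, to within 1.0 kcal/mol eight times out of ten; of the 298 ranked pairs the ranking survives in 280; the 0.5 kcal/mol of a difference compares with 4.3 kcal/mol for a reaction energy on its own: at least double; whether the continuum model is right in itself, these counts do not say.

This pair: a change of 0.6 kcal/mol in the difference, within the 1.0 kcal/mol that covers eight pairs in ten; and the 4-fluorophenyl member keeps the lower reaction energy from the gas phase to the conductor-like model of acetonitrile.

How often such an estimate holds was counted on some computed cases of the class; for further cases it may hold less often.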